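The reactant `CC(=O)OC[C:2]1=[C:7](C(F)(F)F)[CH2:5][S:9](=O)(=O)[CH2:8]1` is a five-membered ring. Its sulfur S9 carries two oxygens and is bonded to the methylene carbons C5 and C8. C2 bears the acetoxymethyl group and stands next to C8, C7 bears the trifluoromethyl group and stands next to C5, and C2 and C7 share the ring double bond. Drawn in full, the step is `CC(=O)OC[C:2]1=[C:7](C(F)(F)F)[CH2:5][S:9](=O)(=O)[CH2:8]1>>CC(=O)OC[C:2]([C:7](C(F)(F)F)=[CH2:5])=[CH2:8].O=[S:9]=O`. As drawn, from left to right, this step is a cheletropic loss of sulfur dioxide from a 3-sulfolene to a diene. C5-S9 and C8-S9 break, C5-C7 and C2-C8 each rise to a double bond, and C7-C2 drops to a single bond.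

The forecaster reasoned that both bonds to sulfur would have to weaken before the gain in conjugation paid back. The forecaster judged that the substituents would act mainly on the developing diene. It thought the trifluoromethyl group would give little stabilization to a developing allylic system. The acetoxymethyl group was expected to be nearly neutral. The forecaster pictured the two inner substituents forcing the product diene to twist and so lose some conjugation. A barrier a little above that of the unsubstituted ring would result. The forecaster argued that trading two carbon-sulfur bonds for one further carbon-carbon pi bond would cost energy, and that the twisted diene would keep the product distinctly uphill.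

The level is ωB97M-V/def2-TZVP//B3LYP-D3(BJ)/def2-SVP in the gas phase and the energies are given in electronic energy, unless something else is named; a barrier is counted from the reactant at its lowest located minimum. The calculation finds a 36.5 kcal/mol barrier in electronic energy above the reactant at its lowest located minimum at ωB97M-V/def2-TZVP//B3LYP-D3(BJ)/def2-SVP in the gas phase. The blind forecast of 34.0 kcal/mol for the barrier in electronic energy above the reactant at its lowest located minimum at ωB97M-V/def2-TZVP//B3LYP-D3(BJ)/def2-SVP in the gas phase was 2.5 kcal/mol too low.

The first correction brings a 34.5 kcal/mol barrier in electronic energy with zero-point energy above the reactant at its lowest located minimum at ωB97M-V/def2-TZVP//B3LYP-D3(BJ)/def2-SVP in the gas phase. The enthalpy of activation is the difference in enthalpy between the saddle point and the reactant, each with its zero-point and thermal energy included. The next kind of energy yields a 34.8 kcal/mol barrier in enthalpy above the reactant at its lowest located minimum at ωB97M-V/def2-TZVP//B3LYP-D3(BJ)/def2-SVP in the gas phase. Free energy then comes to a 33.8 kcal/mol barrier in free energy (harmonic, 1 atm) above the reactant at its lowest located minimum at ωB97M-V/def2-TZVP//B3LYP-D3(BJ)/def2-SVP in the gas phase. The treatment of the low modes makes it a 34.1 kcal/mol barrier in free energy (low modes after Grimme, 1 atm) above the reactant at its lowest located minimum at ωB97M-V/def2-TZVP//B3LYP-D3(BJ)/def2-SVP in the gas phase. The standard state enters with a 33.8 kcal/mol barrier in free energy (harmonic, 1 M) above the reactant at its lowest located minimum at ωB97M-V/def2-TZVP//B3LYP-D3(BJ)/def2-SVP in the gas phase and a 34.1 kcal/mol barrier in free energy (low modes after Grimme, 1 M) above the reactant at its lowest located minimum at ωB97M-V/def2-TZVP//B3LYP-D3(BJ)/def2-SVP in the gas phase.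

The saddle point can also be revisited at other levels. On the geometries optimised at B3LYP-D3(BJ)/def2-SVP, the saddle point's and those of the minima on both sides, the barrier in electronic energy above the reactant at its lowest located minimum in the gas phase comes to 22.6 kcal/mol at B3LYP-D3(BJ)/def2-SVP, 35.7 kcal/mol at PBE0-D3(BJ)/def2-TZVP, 32.8 kcal/mol at ωB97X-D/6-311+G(d,p), 31.6 kcal/mol at ωB97X-D/def2-SVP and 36.5 kcal/mol at ωB97M-V/def2-TZVP. Set against the geometry's own level, going from B3LYP-D3(BJ)/def2-SVP to PBE0-D3(BJ)/def2-TZVP//B3LYP-D3(BJ)/def2-SVP, in electronic energy in the gas phase, raises the barrier, counted from the reactant at its lowest located minimum, by 13.1 kcal/mol. Going from B3LYP-D3(BJ)/def2-SVP to ωB97X-D/6-311+G(d,p)//B3LYP-D3(BJ)/def2-SVP, in electronic energy in the gas phase, raises the barrier, counted from the reactant at its lowest located minimum, by 10.2 kcal/mol. Going from B3LYP-D3(BJ)/def2-SVP to ωB97X-D/def2-SVP//B3LYP-D3(BJ)/def2-SVP, in electronic energy in the gas phase, raises the barrier, counted from the reactant at its lowest located minimum, by 9.0 kcal/mol.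

Two continuum descriptions of each of two solvents remain. Going from the gas phase to a conductor-like polarizable continuum model of acetonitrile at B3LYP-D3(BJ)/def2-SVP, in electronic energy, raises the barrier, counted from the reactant at its lowest located minimum, by 1.1 kcal/mol, while going from the gas phase to the SMD (solvation model based on density) continuum model of acetonitrile at B3LYP-D3(BJ)/def2-SVP, in electronic energy, raises the barrier, counted from the reactant at its lowest located minimum, by 1.4 kcal/mol. Going from the gas phase to a conductor-like polarizable continuum model of toluene at B3LYP-D3(BJ)/def2-SVP, in electronic energy, moves the barrier, counted from the reactant at its lowest located minimum, by 0.6 kcal/mol, which counts as about the same, while going from the gas phase to the SMD (solvation model based on density) continuum model of toluene at B3LYP-D3(BJ)/def2-SVP, in electronic energy, moves the barrier, counted from the reactant at its lowest located minimum, by 0.8 kcal/mol, which counts as about the same.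

The path closes with a reaction energy of 14.9 kcal/mol in electronic energy between the minima at the two ends of the path at ωB97M-V/def2-TZVP//B3LYP-D3(BJ)/def2-SVP in the gas phase. Its companion figure is a reaction energy of 2.9 kcal/mol in electronic energy between the minima at the two ends of the path at B3LYP-D3(BJ)/def2-SVP in the gas phase. The products stand at a reaction energy of 17.3 kcal/mol in electronic energy between the separate, relaxed molecules of the two sides at ωB97M-V/def2-TZVP//B3LYP-D3(BJ)/def2-SVP in the gas phase. The blind forecast of 19.0 kcal/mol for the reaction energy in electronic energy between the separate, relaxed molecules of the two sides at ωB97M-V/def2-TZVP//B3LYP-D3(BJ)/def2-SVP in the gas phase was 1.7 kcal/mol too high, which counts as a hit.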